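Start with what the forecaster could see: the drawn step `O=C[C:8]([O:4][CH2:3][C:9]#[CH:6])=[CH2:7]>>O=C[C:8](=[O:4])[CH2:7][CH:6]=[C:9]=[CH2:3]`, with the bonds that change marked. What it could not see was any number of the calculation: no energy, no distance, no bond order. The step drawn here, read from left to right, is a propargyl Claisen-type [3,3]-sigmatropic rearrangement to an allene.

Read the left side with me. O4 links C8 to C3. C8 also carries the aldehyde group and a double bond to C7, and C3 is bonded to C9, which is triple-bonded to the terminal carbon C6. Now the right side. C7-C6 forms and O4-C3 breaks. You can also read off that C8-O4 rises to a double bond, C3-C9 rises to a double bond, and C7-C8 drops to a single bond. C9-C6 goes from a triple to a double bond. The reacting atoms form a ring of six atoms at the transition state.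

What would you make of that alone? The forecaster reasoned that the aldehyde group on C8 should help the carbonyl developing there and so lower the barrier. The alkyne should be a poorer partner than an alkene, and the allene should also hold the barrier up. The forecaster guessed one figure for the barrier.

What about the geometry? The forecaster pictured a slightly dissociative transition state, with O4-C3 well stretched and C7-C6 still long. The forecaster guessed a distance for each of those two bonds. The forecaster reasoned that bond breaking would be the more advanced in distance terms, and that the new bond would only be beginning to exist. The forecaster concluded that the transition state would be central.

Now to the calculation. What follows is free energy (harmonic, 1 M) at B3LYP-D3(BJ)/def2-SVP in the gas phase wherever nothing else is named, with each barrier counted from the minimum at the reactant end of the path.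

How high is the climb? The calculation gives a 25.3 kcal/mol barrier in free energy (harmonic, 1 M) above the minimum at the reactant end of the path at B3LYP-D3(BJ)/def2-SVP in the gas phase. The blind forecast of 28.0 kcal/mol for the barrier in free energy (harmonic, 1 M) above the minimum at the reactant end of the path at B3LYP-D3(BJ)/def2-SVP in the gas phase lies 2.7 kcal/mol over the calculated value. The step as a whole comes with a -22.6 kcal/mol reaction energy in free energy (harmonic, 1 M) between the minima at the two ends of the path at B3LYP-D3(BJ)/def2-SVP in the gas phase.

Where does the new bond stand at the saddle point? Set a C7-C6 distance of 1.52 Å at the product end of the path beside a C7-C6 distance of 1.97 Å at the transition state. The forecast of 2.25 Å for C7-C6 is 0.28 Å longer than the calculated value.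

And the carbon-oxygen bond? It starts from an O4-C3 distance of 1.42 Å at the reactant end of the path and comes to an O4-C3 distance of 1.56 Å at the transition state. The forecast of 1.95 Å for O4-C3 is 0.39 Å longer than the calculated value.

How far have the bonds come? Bond orders are Wiberg bond orders in the IAO basis and charges are IAO charges. For the two drawn bonds the optimised structure has a bond order of 0.46 for C7-C6 at the transition state and a bond order of 0.75 for O4-C3. Around the ring it has a bond order of 1.21 for C8-O4 and a bond order of 1.19 for C3-C9. Beside these stand a bond order of 1.40 for C7-C8 and a bond order of 2.37 for C9-C6.

What of the charges on the four atoms at the ends of those two bonds? C7 goes from -0.34 e on C7 at the reactant end of the path to -0.28 e on C7 at the transition state. C6 goes from -0.20 e on C6 at the reactant end of the path to -0.17 e on C6 at the transition state. O4 goes from -0.32 e on O4 at the reactant end of the path to -0.33 e on O4 at the transition state. C3 goes from -0.05 e on C3 at the reactant end of the path to -0.08 e on C3 at the transition state.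

How many stages does the reaction take? The path has a single stage. The saddle point has a single imaginary frequency of 481i cm-1. Of the stretching of the two forming and breaking bonds in the imaginary mode, C7-C6 makes up 94%. Along the path C7-C6 changes before O4-C3. At the transition state, C7-C6 is further along than O4-C3. C7-C6 has made 47% of its change in bond order at the transition state. O4-C3 has made 20% of its change in bond order. The forecaster's guess that bond breaking would be the more advanced does not hold. On average the two forming and breaking bonds stand at 33% of their change in bond order. The blind forecast that the transition state would be central does not hold: the transition state is early.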